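The forecaster in this case could see the drawn structures and the two bonds that change, and it could see no energy, no distance and no charge from the calculation. The reaction as drawn is `C(C#CCSc1c2c(ncn2C)n[c:8]([Cl:6])n1)N1CCCC1.[n-:4]1cccn1>>C(N1CCCC1)C#CCSc1c2n(cnc2n[c:8](-[n:4]2cccn2)n1)C.[Cl-:6]`. In the substrate, C8 bears Cl6 and stands between two nitrogens of a six-membered ring. That ring is fused to a five-membered ring with a methylated nitrogen. Another carbon of the six-membered ring bears a sulfur atom, and the sulfur carries a four-carbon chain with a triple bond, ending on the nitrogen of a pyrrolidine ring. The pyrazolide carries its formal negative charge on N4. C8-N4 forms and C8-Cl6 breaks.

As drawn, the step is an attack by an anion on a halogen-bearing aromatic carbon.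

The forecaster reasoned that the two ring nitrogens beside C8 would take up the incoming negative charge. It thought the fused imidazole ring and the sulfur substituent would temper that activation by donating electron density. It judged the pyrazolide to be a nucleophile of only moderate strength. The forecaster reasoned that the attraction between the two partners would be partly given up as charge gathered on N4, and that this would add to the barrier. For the geometry, the forecaster pictured one transition state with a pyramidalised C8. It expected the new bond to N4 to be largely formed but long, and it expected the bond to chlorine to be stretched moderately beyond its normal length.

The computed values can now be taken one at a time, beginning with the energy.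

Both geometries and energies were produced by the neural network potential OrbMol v2. Energies are gas-phase electronic energy, measured from the two partners' complex, unless noted. The calculation gives the step a barrier of 18.1 kcal/mol. The blind guess of 14.0 kcal/mol for the barrier proved 4.1 kcal/mol too low. The path began from one starting conformer.

The next questions concern charge and the two changing bonds. GFN2-xTB gave both the charges and the Wiberg bond orders. The pyrazolide has given up charge at the transition state, and the substrate has taken up charge at the saddle point.

The product has C8-N4 measuring 1.42 Å at the path's end. The saddle point has a C8-N4 length of 1.96 Å in the transition state. The forecast of 1.85 Å for C8-N4 was 0.11 Å too short. The same structure carries C8-N4 with a bond order of 0.41, and beside it stands C8-Cl6 with a bond order of 0.91.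

For the bond to chlorine, the reactant has a C8-Cl6 distance of 1.75 Å at the reactant end. The computed saddle point has C8-Cl6 measuring 1.78 Å at the transition state. The forecast of 2.07 Å for C8-Cl6 was 0.29 Å too long. The potential aims to copy ωB97M-V/def2-TZVPD. The energy of the saddle point was lowered by three tenths of a kcal/mol, a correction fitted to DFT on similar steps.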